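How high is the barrier for `CC(=O)[C:9]#[N+:8][N-:3]C.Cl[C:2]#[CH:6]>>CC(=O)[c:9]1[n:8][n:3](C)[c:2](Cl)[cH:6]1`, and how far have the new bonds come at the top of it?

On seeing these structures, the forecaster thought of the acetyl group on C9 straight away. It reasoned that this group would draw electron density from the carbon end of the dipole and would leave the methylated N3 as the more nucleophilic end.

The step drawn here, read from left to right, is a 1,3-dipolar cycloaddition of a nitrile imine to an alkyne. Partner A is `C[N-:3][N+:8]#[C:9]C(C)=O`, which bears N3, N8 and C9, and partner B is `[CH:6]#[C:2]Cl`, which bears C2 and C6.

Let us read the drawing slowly. C9 carries the acetyl group, N8 stands between C9 and N3, and N3 carries the methyl group. On the other molecule, C2 carries the chlorine and C6 carries the hydrogen. Two bonds form, C9-C6 and N3-C2, and the drawn product is a five-membered ring.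

With that in front of us, the forecaster reasoned that the chlorine would make C2 the more electrophilic carbon. It expected the unsubstituted C6 to be the more exposed end of the alkyne. The forecaster judged the carbon end of the dipole to be the softer end with the larger coefficient. It expected C9-C6 to be the more advanced of the two new bonds for those reasons. It thought that N3-C2 would trail with a substituent on each of its two atoms.

For the height of the climb, the forecaster thought that the dipole would be high in energy and that the ring product would supply a large driving force. It expected mild activation on the dipole and modest activation on the alkyne. It reasoned from these features toward one figure for the barrier above the complex of the two molecules. From the large driving force and the loosely bound new bonds, the forecaster concluded that the transition state should be early. It also guessed a distance for each of the two new bonds.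

Now we can turn to the calculation. On energies, energies are given in electronic energy with zero-point energy at ωB97M-V/def2-TZVP//B3LYP-D3(BJ)/def2-SVP in the gas phase, unless something else is named, and a barrier is counted from the complex of the two partners.

The height you asked about comes next. Keeping the structures of the saddle point and of the minima on both sides as B3LYP-D3(BJ)/def2-SVP gave them, the barrier in electronic energy with zero-point energy above the complex of the two partners in the gas phase is 7.9 kcal/mol at B3LYP-D3(BJ)/def2-SVP, 9.0 kcal/mol at B3LYP-D3(BJ)/def2-TZVP, 7.3 kcal/mol at PBE0-D3(BJ)/def2-SVP, 8.0 kcal/mol at PBE0-D3(BJ)/def2-TZVP and 11.5 kcal/mol at ωB97M-V/def2-TZVP. On the height itself, the blind forecast of 11.0 kcal/mol for the barrier in electronic energy with zero-point energy above the complex of the two partners at ωB97M-V/def2-TZVP//B3LYP-D3(BJ)/def2-SVP in the gas phase lies 0.5 kcal/mol under the calculated value and counts as a hit.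

The path runs in one stage. The step as a whole carries a -112.3 kcal/mol reaction energy in electronic energy with zero-point energy between the minima at the two ends of the path at ωB97M-V/def2-TZVP//B3LYP-D3(BJ)/def2-SVP in the gas phase.

Your second question takes us to the geometry. Start with the bond from C9 to C6. The optimised structure has C9-C6 measuring 2.17 Å at the transition state. For this distance, the forecast of 2.20 Å for C9-C6 is 0.03 Å longer than the calculated value and counts as a hit.

Now turn to the bond from N3 to C2. The calculation has N3-C2 measuring 2.91 Å. The forecast of 2.45 Å for N3-C2 is 0.46 Å shorter than the calculated value. The path closes with C9-C6 measuring 1.42 Å at the product end of the path and N3-C2 measuring 1.37 Å.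

Bond orders tell us how far each bond has come. The charges are IAO charges and the bond orders are of Wiberg's kind, in the IAO basis, at B3LYP-D3(BJ)/def2-SVP. The new bonds carry a C9-C6 bond order of 0.23 at the transition state and an N3-C2 bond order of 0.08. The three bonds of the old framework stand at an N8-N3 bond order of 1.55, a C9-N8 bond order of 1.93 and a C6-C2 bond order of 2.62.

On the orbitals of the two partners, the gap from the HOMO of partner B to the LUMO of partner A at B3LYP-D3(BJ)/def2-SVP, 6.0 eV, is smaller than the gap from the HOMO of partner A to the LUMO of partner B at B3LYP-D3(BJ)/def2-SVP, 7.4 eV. Between the partners, partner A has taken up 0.06 e of charge at the transition state, and partner B has given up 0.06 e of charge at the transition state.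

Against the finished bonds, C9-C6 has covered 17% of the way to its product bond order at the transition state, and N3-C2 has covered 6% of the way to its product bond order. The two forming bonds have made 12% of their change in bond order on average. The blind forecast that the transition state would be early holds: the saddle point is early.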